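Question: what does the barrier of the step `C[CH2:9][O:1][CH:2](C)[OH:3]>>C[CH:2]=[O:1].C[CH2:9][OH:3]` come to, and what margin belongs to a further step of its class? The bonds change in a ring of four atoms at the saddle point, with C9, O1, C2 and O3 in that order round the ring. In this step, as in every member of its class, a carbon-oxygen bond forms, two carbon-oxygen bonds break and a carbon-oxygen single bond becomes a double bond; the members are steps that start from one molecule, all from two public data sets and recomputed here. The sorting looks at the changing bonds and at which of them share an atom, at nothing beyond in the molecule; the members hold up to 10 non-hydrogen atoms. The reactant `C[CH2:9][O:1][CH:2](C)[OH:3]` is the hemiacetal of acetaldehyde and ethanol, an open chain with a branch at C2, six non-hydrogen atoms in all, and no atom carries a formal charge. C2 carries a methyl group, a hydrogen, the hydroxyl oxygen O3 and the ether oxygen O1. O1 bridges C2 and C9 and bears nothing further. C9 is the methylene carbon of an ethyl group, with a methyl group and two hydrogens beside O1. O3 bears one hydrogen, and among the reacting atoms it is bonded to C2 alone. In the step, C9-O3 forms, C9-O1 breaks, C2-O3 breaks, and C2-O1 rises to a double bond. The products are two molecules: in acetaldehyde `C[CH:2]=[O:1]`, O1 is now the carbonyl oxygen on C2, and in ethanol `C[CH2:9][OH:3]`, O3 is now the hydroxyl oxygen on C9. One level throughout, B3LYP-D3(BJ)/def2-SVP, geometries and harmonic frequencies included; 298.15 K, an ideal gas at 1 atm; in this class one molecule passes through the saddle point; each barrier is taken from the minimum at the reactant end of the path. Zero-point energy, thermal enthalpy and entropy all change on the way up; the first two changes, and minus the temperature times the third, make the electronic barrier a free energy of activation. For this step the calculation gives 77.2 kcal/mol in electronic energy and 73.7 kcal/mol in free energy: its correction is -3.5 kcal/mol. One molecule keeps its translation and nearly all its rotation: the entropy term alone comes to -0.2 kcal/mol. Among 110 steps of this class the correction runs from -3.4 kcal/mol to -0.9 kcal/mol in four cases of five, with -2.1 kcal/mol as its median; the step told here lies under that range. A margin of 1.3 kcal/mol around the electronic barrier less 2.1 kcal/mol took in at least four in five of these steps: keep it for a further step. 77.2 kcal/mol less 2.1 kcal/mol leaves 75.1 kcal/mol; computed: 73.7 kcal/mol; the gap, 1.4 kcal/mol, lies outside the margin.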